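`COC(=O)[N-:1][N+:4](C)=[CH2:3].C[CH:7]=[CH2:8]`

Start with what stays put. Both reactions use the same molecule, `[CH2:3]=[N+:4](C)[N-:1]C(=O)OC`, with an ester group on N1, a methyl group on N4 and a methylene end at C3. In both, the same bonds change: C3-C8 forms, N1-C7 forms, C3-N4 drops to a single bond and C8-C7 drops to a single bond. The full labelled reactions are `COC(=O)[N-:1][N+:4](C)=[CH2:3].C[CH:7]=[CH2:8]>>COC(=O)[N:1]1[N:4](C)[CH2:3][CH2:8][C@H:7]1C` and `COC(=O)[N-:1][N+:4](C)=[CH2:3].NC(=O)[CH:7]=[CH2:8]>>COC(=O)[N:1]1[N:4](C)[CH2:3][CH2:8][C@H:7]1C(N)=O`.

What differs is one group on the other reactant: the methyl member has `[CH2:8]=[CH:7]C`, and the carbamoyl member has `[CH2:8]=[CH:7]C(N)=O`. That group sits on C7, and C7 is itself a reacting atom, one that gains a bond to N1. C8, its neighbour, carries hydrogens alone and gains the bond to C3.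

Three things have to be known before anything can be said about this group. Does a change on C7 reach the barrier at all, and in which direction? Does it show at N1-C7, or at C3-C8, one atom further off? And where does each reaction end?

The level is ωB97M-V/def2-TZVP//B3LYP-D3(BJ)/def2-SVP in the gas phase and the energies are given in electronic energy, unless something else is named; a barrier is counted from the separated molecules. In the calculation, from the methyl member to the carbamoyl member the barrier in electronic energy above the separated molecules at ωB97M-V/def2-TZVP//B3LYP-D3(BJ)/def2-SVP in the gas phase goes down by 4.5 kcal/mol, from 4.8 kcal/mol to 0.3 kcal/mol.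

That number concerns energy alone. The structures at the two saddle points are a separate question: how far has each reaction gone there? By bond order is meant the Wiberg bond order in the IAO basis, at B3LYP-D3(BJ)/def2-SVP. As for the position on the path, the transition state is early in both members.

The group stands on C7. The bond to ask about next is N1-C7, and then C3-C8: how long is each, and what share of its change in bond order has it made? The two members are about the same in the C3-C8 distance, the N1-C7 distance, the share of its change in bond order that C3-C8 has made and the share of its change in bond order that N1-C7 has made, all at the transition state.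

Where does each step end? Both products hold the ring closed by N1-C7 and C3-C8, and they differ in the group on C7 alone. For the two complete steps, the reaction energy in electronic energy between the separate, relaxed molecules of the two sides at ωB97M-V/def2-TZVP//B3LYP-D3(BJ)/def2-SVP in the gas phase for the methyl member, -52.6 kcal/mol, is higher than that for the carbamoyl member, -57.5 kcal/mol.

One check remains, and it concerns the method behind the geometries. There, the barrier in electronic energy above the separated molecules at B3LYP-D3(BJ)/def2-SVP in the gas phase for the carbamoyl member, -6.6 kcal/mol, is lower than that for the methyl member, -0.7 kcal/mol.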